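Let us put the reactant on the board first: `FC(F)c1ccc2[c:2]([C:8](=[O:3])[O-:6])[n:10][o:1][c:4]2c1`. C8 is the carbon of the carboxylate group, with O3 and O6 on it, and the formal negative charge is on O6. C8 stands on C2. C2 belongs to a five-membered ring and is bonded to N10, N10 is bonded to O1, and O1 is bonded to C4 of the fused benzene ring. A difluoromethyl group stands on that benzene ring, at a carbon that is none of the atoms just named.

Now the whole step as drawn: `FC(F)c1ccc2[c:2]([C:8](=[O:3])[O-:6])[n:10][o:1][c:4]2c1>>[O:3]=[C:8]=[O:6].FC(F)c1ccc([C:2]#[N:10])[c:4]([O-:1])c1`. The step drawn here, read from left to right, is a Kemp decarboxylation, in which a 1,2-benzisoxazole-3-carboxylate loses carbon dioxide as the N-O bond breaks, drawn as one step. Two bonds break in the drawing, C8-C2 and N10-O1. On the right, C8 stands with O3 and O6 as carbon dioxide, C2-N10 is the triple bond of a cyano group, and O1 carries the negative charge on C4.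

We have a few questions to put to the saddle point between these two ends. How high is it? What number do we quote once we leave the bare electronic energy? What becomes of that number at another level on the same geometries? And where in energy does the step end?

Let us fix our terms before writing a number: energies are given in electronic energy at ωB97M-V/def2-TZVP//B3LYP-D3(BJ)/ma-def2-SVP (with p functions on hydrogen) in a conductor-like polarizable continuum model of acetonitrile and a barrier is counted from the reactant at its lowest located minimum, unless something else is named; the geometries were optimised in that medium too. The calculation finds a 27.7 kcal/mol barrier in electronic energy above the reactant at its lowest located minimum at ωB97M-V/def2-TZVP//B3LYP-D3(BJ)/ma-def2-SVP (with p functions on hydrogen) in a conductor-like polarizable continuum model of acetonitrile.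

Now we walk through the kinds of energy, one by one, and keep the level where it is. Zero-point energy comes first, with a 24.8 kcal/mol barrier in electronic energy with zero-point energy above the reactant at its lowest located minimum at ωB97M-V/def2-TZVP//B3LYP-D3(BJ)/ma-def2-SVP (with p functions on hydrogen) in a conductor-like polarizable continuum model of acetonitrile. Enthalpy is next, with a 25.3 kcal/mol barrier in enthalpy above the reactant at its lowest located minimum at ωB97M-V/def2-TZVP//B3LYP-D3(BJ)/ma-def2-SVP (with p functions on hydrogen) in a conductor-like polarizable continuum model of acetonitrile. Free energy in the harmonic treatment brings us to a 24.9 kcal/mol barrier in free energy (harmonic, 1 atm) above the reactant at its lowest located minimum at ωB97M-V/def2-TZVP//B3LYP-D3(BJ)/ma-def2-SVP (with p functions on hydrogen) in a conductor-like polarizable continuum model of acetonitrile.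

The soft vibrations get a treatment of their own. In the low-mode treatment after Grimme, each vibration's entropy lies between that of a harmonic oscillator and that of a free rotor, the softer the vibration the closer to the rotor, while zero-point energy and enthalpy stay harmonic. Our board then carries a 24.7 kcal/mol barrier in free energy (low modes after Grimme, 1 atm) above the reactant at its lowest located minimum at ωB97M-V/def2-TZVP//B3LYP-D3(BJ)/ma-def2-SVP (with p functions on hydrogen) in a conductor-like polarizable continuum model of acetonitrile.

One choice is left, the standard state. The harmonic treatment, moved to the other standard state, stands at a 24.9 kcal/mol barrier in free energy (harmonic, 1 M) above the reactant at its lowest located minimum at ωB97M-V/def2-TZVP//B3LYP-D3(BJ)/ma-def2-SVP (with p functions on hydrogen) in a conductor-like polarizable continuum model of acetonitrile. The low-mode treatment, moved likewise, stands at a 24.7 kcal/mol barrier in free energy (low modes after Grimme, 1 M) above the reactant at its lowest located minimum at ωB97M-V/def2-TZVP//B3LYP-D3(BJ)/ma-def2-SVP (with p functions on hydrogen) in a conductor-like polarizable continuum model of acetonitrile.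

Next we leave the geometries alone and change the level of the energy. One set of structures, the saddle point and the minima on both sides as optimised at B3LYP-D3(BJ)/ma-def2-SVP (with p functions on hydrogen), gives a barrier in electronic energy above the reactant at its lowest located minimum in a conductor-like polarizable continuum model of acetonitrile of 20.0 kcal/mol at B3LYP-D3(BJ)/ma-def2-SVP (with p functions on hydrogen), 17.1 kcal/mol at B3LYP-D3(BJ)/def2-TZVP, 24.2 kcal/mol at PBE0-D3(BJ)/def2-TZVP and 27.7 kcal/mol at ωB97M-V/def2-TZVP.

Last, the end of the path. The step has a reaction energy that comes to -24.5 kcal/mol in electronic energy between the minima at the two ends of the path at B3LYP-D3(BJ)/ma-def2-SVP (with p functions on hydrogen) in a conductor-like polarizable continuum model of acetonitrile. It also has a reaction energy that comes to -25.8 kcal/mol in electronic energy between the minima at the two ends of the path at ωB97M-V/def2-TZVP//B3LYP-D3(BJ)/ma-def2-SVP (with p functions on hydrogen) in a conductor-like polarizable continuum model of acetonitrile.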